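Which bonds have to change in `CC(=O)[N-:4][N+:6](C)=[CH2:7].CC[C:8]#[CH:9]>>CC[C:8]1=[CH:9][CH2:7][N:6](C)[N:4]1C(C)=O`, and what correction does the barrier of this step carry?

Two bonds have to be made, C7-C9 and N4-C8, and two existing bonds change their order: C7-N6 drops to a single bond, and C9-C8 goes from a triple bond to a double bond. The step drawn here, read from left to right, is a 1,3-dipolar cycloaddition of an azomethine imine to an alkyne.

Start with the azomethine imine, a chain of three heavy atoms: N4, N6 and C7. N4 carries the formal negative charge and an acetyl group. N6 carries the formal positive charge and a methyl group, and it is joined to N4 by a single bond and to C7 by a double bond. C7 is a methylene end with two hydrogens. The formal charges stand on neighbouring atoms, and the molecule as a whole is neutral.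

Now the alkyne, a terminal one with no formal charges. C9 bears one hydrogen, and C8 bears an ethyl group.

The two ends of the chain are the atoms that take on new partners. C7 pairs with C9, the alkyne carbon that bears the hydrogen, and N4 pairs with C8, the alkyne carbon that bears the ethyl group. N6 gains no new partner. Two molecules become one here, and each hydrogen and each group stays on the atom that held it.

The product is a five-membered ring closed by the two new bonds, with a ring double bond between C8 and C9, and both formal charges are gone.

Counted from the separated molecules; in this class two molecules meet at the saddle point; all at B3LYP-D3(BJ)/def2-SVP in the gas phase, the geometries and harmonic frequencies too. Zero-point energy is what a molecule's vibrations keep at absolute zero; a barrier takes in its change from starting point to saddle point. 8.1 kcal/mol in electronic energy, 9.1 kcal/mol with zero-point energy: a correction of +1.0 kcal/mol. Over 54 counted reactions of the class: a median of +1.0 kcal/mol, +0.7 kcal/mol to +1.2 kcal/mol for four in five. Among these reactions a correction of +1.0 kcal/mol brought the electronic barrier to the one with zero-point energy, within a margin of 0.3 kcal/mol, in at least four cases in five. For this reaction the sum is 9.1 kcal/mol, the computed barrier 9.1 kcal/mol: a gap of 0.0 kcal/mol, inside the margin.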